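How high is the barrier in this molecule, and what has to move to get over it? Here is the drawing: `[NH:3]([C:8](=[O:4])[CH3:5])[c:1]1[c:2](Cl)ccc(c1C[O:6]c1c2c(cncc2)ccc1)Cl`. The step is a rotation about the bond from carbon to nitrogen of an N-aryl amide. The turning bond is C8-N3: C8 carries O4 and the methyl carbon C5, and N3 carries H3 and the ring carbon C1. Both energies and geometries rest on OrbMol v2 (a neural network potential). C1 belongs to a benzene ring with a chlorine on C2. On the other side of C1, a ring carbon holds a methylene group joined to O6, and another chlorine sits on the ring carbon beyond it. O6 leads on to an isoquinoline, attached through its carbon-only ring. Each ring position beside C1 is occupied, then, and the drawing leaves plenty open. Which group faces O4 at each end? How long does C8-N3 get at the top? Does N3 keep its bonds in one plane? Can H3 reach O6 along the way? Does the benzene ring hold still? Start with the torsions. In the starting form C1 stands on the side of O4, and in the final form H3 does. The torsion O4-C8-N3-H3 is about 165° in the starting form, 114° at the top of the barrier and about 5° in the final form. The dihedral angle O4-C8-N3-C1 goes from about 5° in the starting form to -103° at the top of the barrier and to about 170° in the final form. At the top of the barrier both groups on N3 lean away from O4, one on each face of the carbonyl plane. Now the bonds. At the top of the barrier C8-N3 is 1.45 Å; it is 1.38 Å in the starting form and 1.38 Å in the final form. C8-O4 reads 1.19 Å at the top of the barrier, against 1.21 Å in the starting form and 1.21 Å in the final form. C8-C5 runs from 1.51 Å through 1.50 Å at the top of the barrier to 1.51 Å. Then the nitrogen. In the starting form the total of the bond angles around N3 is 357°, at the top of the barrier about 350°, in the final form 358°. The potential mimics ωB97M-V with def2-TZVPD. Next comes the ether arm. The distance H3···O6 is 2.1 Å in the starting form, 1.9 Å at the top of the barrier and 3.1 Å in the final form. Then the ring. A turn about N3-C1 comes with the motion. The tilt about N3-C1, counted from flat, goes from about 65° in the starting form to about 15° at the top of the barrier and to about 85° in the final form. Energies last. Gas-phase electronic energy is meant, counted from the starting form. The path climbs over a 14.8 kcal/mol barrier. The path was traced from a single starting conformer. The end minus the start is 0.7 kcal/mol, too little to call one the lower. Only one of the two paths over the top was computed.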